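Student: How far along its path does the saddle point of this step lie, and does that go with the rest of its class?

Tutor: Let us begin with the groups on and next to the reacting atoms in `CC[C:7](=[CH2:1])[CH:4]=[O:3].C1C[CH:8]=[CH:9]O1>>CC[C:7]1=[CH:4][O:3][C@H:9]2OCC[C@H:8]2[CH2:1]1`. In the aldehyde `CC[C:7](=[CH2:1])[CH:4]=[O:3]`, C1 is a bare methylene end, doubly bonded to C7. C7 carries the ethyl group and is also joined to C4. C4 is the carbon of the aldehyde group: it bears one hydrogen and is doubly bonded to O3. Read along the chain C1, C7, C4, O3, the molecule has a double bond, a single bond and a double bond, and the ethyl group on the inner carbon C7 is its one group other than hydrogen.

In the partner `C1C[CH:8]=[CH:9]O1`, a ring of five atoms, C8 and C9 are the two carbons of the double bond. Each carries one hydrogen. C9 bears the ring oxygen directly, and C8 is joined to a ring methylene group. Two methylene groups link C8 back round to that oxygen.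

As drawn, from left to right, this step is a hetero-Diels-Alder reaction of a heterodiene with an alkene.

Now the account of the bonds. Two bonds form, and they link the ends of the chain to the two carbons of the double bond. C1-C8 joins the methylene end to the ring carbon with no oxygen on it. O3-C9 joins the aldehyde oxygen to the ring carbon that has one. Along the chain, C7-C4 rises to a double bond, while C1-C7 drops to a single bond and C4-O3 drops to a single bond. In the ring, C8-C9 drops to a single bond.

The product is `CC[C:7]1=[CH:4][O:3][C@H:9]2OCC[C@H:8]2[CH2:1]1`. There C7 still bears the ethyl group, and C4 keeps its hydrogen, now as part of an enol ether unit with O3. C9 holds two oxygens, O3 and the ring oxygen. C8 is joined to C1, a methylene group that links on to C7. The ring of five atoms stays, with a further ring fused to it at C8 and C9, and both of these carbons are drawn as stereocentres.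

At the saddle point of this step the reacting atoms C1, C7, C4, O3, C9 and C8 form a ring of six atoms, and the shape is endo.

At B3LYP-D3(BJ)/def2-SVP in the gas phase: electronic energies, counted from the complex of the two partners; a bond's progress is the share made of its change in Wiberg bond order between the path's two ends. The step has a barrier of 17.7 kcal/mol and a reaction energy of -29.3 kcal/mol. The saddle point in numbers: C1-C8 1.99 Å (bond order 0.50) and O3-C9 2.39 Å (bond order 0.18). On the mean the two forming bonds have come 34% of their way at the saddle point; the 165 steps of its class computed alike show a median of 35%, eight of ten between 28% and 42%: this step lies inside that span. These steps split at their median reaction energy, -29.0 kcal/mol: the more downhill half has its saddle points at a median of 30%, the other half at 39%: in this class the bonds have come less far at the saddle points of the more downhill steps; this step is of the more downhill half. The 87 classes computed alike, cut in three by their median reaction energies: in the most downhill third (-107.9 kcal/mol to -31.5 kcal/mol) the classes' saddle points lie at a median of 27%, in the middle third at 39%, in the third at the uphill end (-9.5 kcal/mol to +39.7 kcal/mol) at 51%; this step's class, at -29.0 kcal/mol, is of the middle third; for related steps textbooks know this direction, the more downhill the earlier the saddle point, as the Hammond postulate. In 63 of every 100 steps of this step's class the bond that stands in C1-C8's place is further along at the saddle point than the one in O3-C9's, in 0 the other way round; in 37 the two are level or no call can be made; in this step C1-C8 is the further along. On a next step of this step's class allow for 7 points to either side of the class's median: eight of ten or more of its steps lie within that; less far the more downhill that next step is.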